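I stand at the reactant end of the path, with two separate molecules in front of me. The step as drawn: `Cl[c:3]1nc[cH:9][n:4][n:1]1.COc1ccccc1C[C:5]#[CH:7]>>COc1ccccc1C[c:5]1[cH:9]cn[c:3](Cl)[cH:7]1.[N:4]#[N:1]`. I take the left side apart. The molecule `Cl[c:3]1nc[cH:9][n:4][n:1]1` is a ring of six atoms with one chlorine on it. I walk round that ring. C3 bears the chlorine and is bonded to N1. N1 is bonded to N4, and N4 is bonded to C9, which carries a hydrogen. A carbon and a nitrogen then lead from C9 back to C3. The other molecule is `[CH:7]#[C:5]Cc1ccccc1OC`. It has a carbon-carbon triple bond between C5 and C7. C7 carries a hydrogen. C5 carries a methylene group, and that group links it to a benzene ring with a methoxy group.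

Now I read off the changes. C3-C7 forms and C9-C5 forms. C3-N1 breaks and N4-C9 breaks. So two bonds form, two break, and N1 and N4 leave as dinitrogen. The chlorine stays on C3. The methylene group stays on C5. I commit to that map and go on.

The step drawn here, read from left to right, is a Diels-Alder reaction of a triazine or pyridazine with an alkyne in which dinitrogen leaves in the same kinetic step. From the saddle point the path followed at this level leads down to the aromatic ring and dinitrogen; at the bicyclic adduct's geometry, far below the saddle point, it crosses a nearly flat shelf, falling only a little, without stopping at a minimum: on this path cycloaddition and loss of dinitrogen are one step.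

I fix my terms next. Here the level is B3LYP-D3(BJ)/def2-SVP in the gas phase, energies are told in electronic energy and a barrier is measured from the complex of the two partners, save where something else is named. By bond order is meant the Wiberg bond order in the IAO basis, by charge the IAO charge.

Now I walk the path. Where does the transition state lie? The transition state is reached at 14% of the stretch of the path in which the bonds change. I put my eye on C3-C7 and C9-C5, then on C3-N1 and N4-C9. The point at 14% of the stretch of the path in which the bonds change has an electronic energy at B3LYP-D3(BJ)/def2-SVP in the gas phase of 29.4 kcal/mol above the complex of the two partners, with 2.13 Å for C3-C7 (bond order 0.36), 2.18 Å for C9-C5 (0.34), 1.38 Å for C3-N1 (1.20), 1.38 Å for N4-C9 (1.26). The climb comes out as a 29.4 kcal/mol barrier in electronic energy above the complex of the two partners at B3LYP-D3(BJ)/def2-SVP in the gas phase. Beside it stands a 31.0 kcal/mol barrier in electronic energy above the complex of the two partners at ωB97M-V/def2-TZVP//B3LYP-D3(BJ)/def2-SVP in the gas phase.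

Which of C3-C7 and C9-C5 has come further at the transition state? C3-C7 and C9-C5 are about equally far along at the transition state. And C3-N1 against N4-C9? C3-N1 and N4-C9 are about equally far along at the transition state.

Now the sequence. Do C3-C7, C9-C5, C3-N1 and N4-C9 change together or one after the other? Along the path C3-C7 and C9-C5 change together, and along the path C3-N1 and N4-C9 change together. And each pair against the other? Along the path C3-N1 lags behind C3-C7, and along the path N4-C9 lags behind C9-C5. Where on the way is each bond half changed? C3-C7 is half changed at 24% of the stretch of the path in which the bonds change, and C9-C5 is half changed at 25% of that stretch. C3-N1 is half changed at 71% of that stretch, and N4-C9 is half changed at 72% of that stretch. The path runs in two stages through a single transition state, with no minimum between them.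

I turn to C3-N1 and N4-C9, the two bonds that break. The point at 74% of the stretch of the path in which the bonds change has an electronic energy at B3LYP-D3(BJ)/def2-SVP in the gas phase of 20.2 kcal/mol below the complex of the two partners, with 1.47 Å for C3-C7 (bond order 1.08), 1.48 Å for C9-C5 (1.06), 1.77 Å for C3-N1 (0.60), 1.70 Å for N4-C9 (0.67). From the point at 74% of that stretch the energy has 73.9 kcal/mol yet to fall to the minimum at the product end of the path. The calculation gives a -94.1 kcal/mol reaction energy in electronic energy between the minima at the two ends of the path at B3LYP-D3(BJ)/def2-SVP in the gas phase.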